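Start with what hangs on the alkyne `C[C:2]#[C:3]c1ccccc1F`: C2 carries a methyl group, and C3 carries a phenyl ring with a fluorine on the ring carbon ortho to the alkyne. The other partner, `[N-:9]=[N+:5]=[O:6]`, is nitrous oxide, a chain of three atoms with no substituents: N9 at one end with a negative formal charge, N5 in the middle with a positive one, O6 at the other end. On the product side stands `C[c:2]1[n:9][n:5][o:6][c:3]1-c1ccccc1F`, one neutral molecule built on a ring of five atoms. The step drawn here, read from left to right, is a 1,3-dipolar cycloaddition of nitrous oxide to an alkyne.

Each end of the chain gets a new partner on the alkyne. O6-C3 forms at one alkyne carbon, and N9-C2 forms at the other. The ring runs C2, N9, N5, O6, C3 and back to C2. The triple bond between the alkyne carbons is gone from the drawing, as are the N5-O6 double bond and both formal charges. In the product the methyl group stands on a ring carbon whose ring neighbours are N9 and C3. The fluorinated phenyl ring stands on a ring carbon whose ring neighbours are O6 and C2. The product holds every atom of both partners.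

Both levels are run on one set of geometries, from B3LYP-D3(BJ)/def2-SVP; the comparison is of electronic energies in the gas phase; by reaction energy is meant the difference between the separate, relaxed molecules of the two sides. This step's reaction energy reads -40.5 kcal/mol at M06-2X/def2-TZVP and -44.3 kcal/mol at ωB97M-V/def2-TZVP; that is a shift of -3.8 kcal/mol. For this class (119 counted steps), shifts run from -3.9 kcal/mol to -3.0 kcal/mol in eight cases of ten, with a median of -3.3 kcal/mol; this step is among those counted and lies inside that span. Given a further step of the class, take 3.3 kcal/mol off its reaction energy at M06-2X/def2-TZVP to estimate the one at ωB97M-V/def2-TZVP, give or take 0.6 kcal/mol, that span's farthest reach from its median; what the margin covers is the shift's spread among the counted steps, not the error of either level. For this step the rule yields -40.5 kcal/mol less 3.3 kcal/mol, that is -43.8 kcal/mol; at ωB97M-V/def2-TZVP the calculation gives -44.3 kcal/mol; the two values lie 0.5 kcal/mol apart, inside the margin; without the median shift the two values lie 3.8 kcal/mol apart.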